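`COC(=O)[N-:6][N+:8](C)=[CH2:1].C/[CH:5]=[CH:9]/C>>COC(=O)[N:6]1[N:8](C)[CH2:1][C@@H:5](C)[C@@H:9]1C`

`COC(=O)[N-:6][N+:8](C)=[CH2:1].C/[CH:9]=[CH:5]/C=O>>COC(=O)[N:6]1[N:8](C)[CH2:1][C@H:5](C=O)[C@H:9]1C`

The pair shown is made of two reactions of a single class: each time, from left to right as drawn, a 1,3-dipolar cycloaddition of an azomethine imine to an alkene.

Both reactions begin with the same azomethine imine, and in both its methylene end C1 and its nitrogen N6 are the atoms that gain a new bond. N6 carries the negative charge and a methoxycarbonyl group; N8 carries the positive charge and a methyl group, and it is doubly bonded to C1. In the methyl member the partner on the left-hand side is a trans alkene with one methyl group on C5 and another on C9. In the formyl member the partner is a trans alkene with a methyl group on C9 and a formyl group on C5. Each right-hand side is one molecule with a five-membered ring. Its ring runs N6, N8, C1, C5, C9 and back to N6. The right-hand side has two bonds that the left-hand side has not: C1-C5 forms and N6-C9 forms. The double bonds C1-N8 and C5-C9 are gone; each drops to a single bond, and the charges on N6 and N8 are gone as well. The one group changed is the one on C5: methyl in the methyl member, formyl in the formyl member. On both sides it stands directly on C5, an atom whose bonds change.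

Reactants and products keep the structures optimised at B3LYP-D3(BJ)/def2-SVP, where their harmonic frequencies are computed as well; either member's reaction energy is a difference between the separate, relaxed molecules of the two sides: right-hand side less left-hand side; reaction energies are ranked with their signs, the more negative being the lower, and not ranked at 1.0 kcal/mol or less apart; only the kind of energy changes; level and medium stay B3LYP-D3(BJ)/def2-SVP and the gas phase; each free energy is that of ideal gases at 1 atm and 298.15 K; both reactions join two molecules into one; the entropy lost with the free motion of two molecules enters only the free energy, with a plus sign. In electronic energy the reaction energy of the methyl member is -50.0 kcal/mol and that of the formyl member -45.7 kcal/mol: a difference of 4.3 kcal/mol, and the methyl member lies lower. The methyl member's reaction energy in free energy amounts to -31.8 kcal/mol, the formyl member's to -28.0 kcal/mol: a difference of 3.8 kcal/mol, and the methyl member lies lower. The difference, the formyl member's reaction energy less the methyl member's, is itself a reaction energy: that of a formal exchange, the formyl member's reaction run forwards and the methyl member's run backwards. Between electronic energy and free energy the shifts in reaction energy are +18.2 kcal/mol for the methyl member, +17.7 kcal/mol for the formyl member: the difference goes from +4.3 kcal/mol to +3.8 kcal/mol, a change of 0.5 kcal/mol. Within the class (288 counted pairs from 303 reactions), signs aside, the median is 18.9 kcal/mol for a reaction energy's shift and 0.5 kcal/mol for a difference's change, and 0.9 kcal/mol bounds the change in eight pairs out of ten; of 200 pairs with a lower member in electronic energy, that member is still the lower in free energy in 175, the other one in none, and the call is too close in 25; this pair was itself counted for the class. Given a further pair from this class, the difference in free energy can be put equal to the one in electronic energy, a rule that is off by 0.9 kcal/mol or less eight times out of ten; the ranking is kept in 175 of 200 ranked pairs; single reaction energies are shifted at least twice as much, 18.9 kcal/mol against 0.5 kcal/mol in the median; whether the harmonic treatment is right in itself, these counts do not say. This pair: a change of 0.5 kcal/mol in the difference, within the 0.9 kcal/mol that covers eight pairs in ten; the ranking is the same both times: the methyl member lies lower in electronic energy and in free energy.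

How often such an estimate holds was counted on some computed cases of the class; for further cases it may hold less often.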